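`C=C[C:8]#[N+:2][O-:7].CC(C)(C)[C:3]#[CH:4]>>C=C[c:8]1[n:2][o:7][c:3](C(C)(C)C)[cH:4]1`

`C=C[C:8]#[N+:2][O-:7].CO[C:3]#[CH:4]>>C=C[c:8]1[n:2][o:7][c:3](OC)[cH:4]1`

One class holds both reactions shown: taken from left to right as drawn, either one is a 1,3-dipolar cycloaddition of a nitrile oxide to an alkyne.

Both the tert-butyl member and the methoxy member have the same nitrile oxide on the left-hand side: a vinyl group on C8, C8 triple-bonded to N2, and N2 singly bonded to O7, with a formal plus charge on N2 and a formal minus charge on O7. Beside it in each stands a terminal alkyne, with C3 triple-bonded to C4 and a hydrogen on C4. The right-hand side of each is one molecule, built on a five-membered ring of C8, N2, O7, C3 and C4. That ring has two bonds that the left-hand side lacks: C8-C4 forms and O7-C3 forms. No bond is gone outright. The two triple bonds of the left-hand side, between C8 and N2 and between C3 and C4, stand as ring bonds on the right, and the formal charges are gone. The one group that is changed sits on C3. In the tert-butyl member it is the tert-butyl group, bonded through its central carbon; in the methoxy member it is the methoxy group, bonded through its oxygen, with the methyl further off. On either side that group stands directly on an atom whose bonds change, and on the right C3 carries it next to O7 and C4.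

Either member's reaction energy is a difference between the separate, relaxed molecules of the two sides: right-hand side less left-hand side; a difference of 1.0 kcal/mol or less is too close to call; above that, the lower reaction energy is the more negative or less positive one; structures are not part of the comparison: reactants and products are those optimised at B3LYP-D3(BJ)/def2-SVP for both levels; the reaction energies compared are electronic ones, for the gas phase.

The tert-butyl member has a reaction energy of -76.7 kcal/mol at B3LYP/def2-SVP, the methoxy member one of -85.3 kcal/mol; the two differ by 8.6 kcal/mol, with the methoxy member the lower.

At B3LYP-D3(BJ)/def2-SVP the tert-butyl member shows a reaction energy of -82.8 kcal/mol, the methoxy member one of -90.2 kcal/mol; the difference comes to 7.4 kcal/mol, and the lower value belongs to the methoxy member.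

The methoxy member's reaction energy less the tert-butyl member's equals the energy of an exchange on paper, in which the methoxy member's reaction runs forwards and the tert-butyl member's backwards.

The tert-butyl member's reaction energy shifts by -6.1 kcal/mol between B3LYP/def2-SVP and B3LYP-D3(BJ)/def2-SVP; the methoxy member's shifts by -4.9 kcal/mol; with its sign, the difference is -8.6 kcal/mol before and -7.4 kcal/mol after the change, 1.2 kcal/mol apart.

The count for this class covers 245 pairs built from 172 reactions: signs aside, the median is 6.4 kcal/mol for a reaction energy's shift and 0.4 kcal/mol for a difference's change, and 0.9 kcal/mol bounds the change in eight pairs out of ten; ranking is possible at B3LYP/def2-SVP for 162 pairs: at B3LYP-D3(BJ)/def2-SVP the ranking comes out the same in 144, opposite in none, too close to call in 18; this pair is one of the pairs counted for the class.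

Looking ahead to the next pair of this class, estimate the difference at B3LYP-D3(BJ)/def2-SVP by the one at B3LYP/def2-SVP; eight times out of ten the two lie within 0.9 kcal/mol; the lower member stays the lower in 144 of 162 pairs that can be ranked; single reaction energies are shifted at least twice as much, 6.4 kcal/mol against 0.4 kcal/mol in the median; agreement between the two settings is counted; the accuracy of either level is a separate matter.

For this pair the rule is off by 1.2 kcal/mol, a miss outside the 0.9 kcal/mol that covers eight pairs in ten; the methoxy member stays the lower member, at B3LYP/def2-SVP and at B3LYP-D3(BJ)/def2-SVP.

How often such an estimate holds was counted on some computed cases of the class; for further cases it may hold less often.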